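In `CC(=O)[N-:3][N+:7](C)=[CH2:9]` the nitrogen N3 bears a formal negative charge and an acetyl group, its neighbour N7 bears a formal positive charge and a methyl group, and N7 is doubly bonded to the terminal methylene carbon C9. In `C/[CH:1]=[CH:2]/[N+](=O)[O-]` the double bond C1-C2 has a methyl group on C1 and a nitro group on C2, placed trans to each other. The product `CC(=O)[N:3]1[N:7](C)[CH2:9][C@@H:1](C)[C@@H:2]1[N+](=O)[O-]` tells which atoms meet. C9-C1 forms and N3-C2 forms, so the three-atom chain from N3 through N7 to C9 is joined at both ends to the two alkene carbons, and a saturated five-membered ring closes. C9-N7 drops to a single bond, and C1-C2 drops to a single bond as well; the formal charges on N3 and N7 are gone in the ring. The nitro-bearing carbon C2 ends up next to the acylated nitrogen N3, and the methyl-bearing carbon C1 next to the methylene carbon C9. The saddle point located for this step has the exo shape, and its geometry, like those of the minima on both sides, was optimised at B3LYP-D3(BJ)/def2-SVP in the gas phase.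

How high is the barrier at the level of the geometry, and what do the other levels give when they are applied as single points to the same structures? For what comes next, energies are given in electronic energy at B3LYP-D3(BJ)/def2-SVP in the gas phase, unless something else is named, and a barrier is counted from the separated molecules. The approach of the two molecules to the saddle point costs a 1.4 kcal/mol barrier in electronic energy above the separated molecules at B3LYP-D3(BJ)/def2-SVP in the gas phase, and ring closure comes with a reaction energy in electronic energy between the separate, relaxed molecules of the two sides at B3LYP-D3(BJ)/def2-SVP in the gas phase that comes to -45.5 kcal/mol.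

The next level to consider bears the same name but lacks the dispersion term. It yields an 11.5 kcal/mol barrier in electronic energy above the separated molecules at B3LYP/def2-SVP//B3LYP-D3(BJ)/def2-SVP in the gas phase, along with a reaction energy in electronic energy between the separate, relaxed molecules of the two sides at B3LYP/def2-SVP//B3LYP-D3(BJ)/def2-SVP in the gas phase that comes to -35.3 kcal/mol. Set against the level of the geometry, in electronic energy in the gas phase, the change from B3LYP-D3(BJ)/def2-SVP to B3LYP/def2-SVP//B3LYP-D3(BJ)/def2-SVP raises the barrier, counted from the separated molecules, by 10.1 kcal/mol.

What remains is the third level, with the same basis set. The single points there return a 4.5 kcal/mol barrier in electronic energy above the separated molecules at ωB97X-D/def2-SVP//B3LYP-D3(BJ)/def2-SVP in the gas phase, along with a reaction energy in electronic energy between the separate, relaxed molecules of the two sides at ωB97X-D/def2-SVP//B3LYP-D3(BJ)/def2-SVP in the gas phase that comes to -54.2 kcal/mol. Set once again against the level of the geometry, in electronic energy in the gas phase, the change from B3LYP-D3(BJ)/def2-SVP to ωB97X-D/def2-SVP//B3LYP-D3(BJ)/def2-SVP raises the barrier, counted from the separated molecules, by 3.1 kcal/mol. Outside that comparison, ωB97M-V/def2-TZVP, which benchmarks usually find more accurate, gives this step a barrier of 9.3 kcal/mol and a reaction energy of -47.7 kcal/mol on the same geometries.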